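Let us stand at the board and read the step as drawn: `CC(=O)[N-:5]/[N+:2](C)=[N:9]/C.COC[C:7]#[CH:3]>>COC[C:7]1=[CH:3][N:5](C(C)=O)[N:2](C)[N:9]1C`. Take the three-nitrogen partner from its acetyl end. N5 carries the acetyl group and a formal negative charge. N2, the central nitrogen, carries a methyl group and a formal positive charge. N9 carries a methyl group as well, and N2 and N9 are drawn with a double bond between them. Now the other partner. C7 carries the methoxymethyl group, whose ether oxygen stands one carbon away from C7, and C3 is the terminal carbon with its hydrogen. C7 and C3 are joined by a triple bond.

Two bonds form, N9-C7 and N5-C3. On the right of the arrow, C7-C3 is drawn as a double bond and N9-N2 as a single bond. N5 still has its acetyl group, and N2 and N9 have their methyl groups. Nothing on the right carries a formal charge. The product as drawn holds a five-membered ring of three nitrogens and two carbons.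

As drawn, from left to right, this step is a 1,3-dipolar cycloaddition of an azimine to an alkyne.

We fix our terms now, ahead of any energy on the board. What follows is electronic energy at B3LYP-D3(BJ)/def2-SVP in the gas phase, with each barrier counted from the complex of the two partners, wherever nothing else is named. By bond order is meant the Wiberg bond order in the IAO basis.

Our eyes stay on two pairs of atoms, N9 with C7 and N5 with C3. Once 1% of the stretch of the path in which the bonds change lies behind, the electronic energy at B3LYP-D3(BJ)/def2-SVP in the gas phase has come to 9.6 kcal/mol above the complex of the two partners; N9-C7 measures 2.74 Å (bond order 0.05), N5-C3 measures 2.57 Å (0.06).

Now we turn to the saddle point of this path. Where does the transition state lie? 46% of the stretch of the path in which the bonds change lies before the transition state. How high does it stand? For that climb, the calculation finds a barrier of 16.5 kcal/mol above the complex of the two partners, in electronic energy at B3LYP-D3(BJ)/def2-SVP in the gas phase. Beside it goes a barrier of 21.4 kcal/mol above the complex of the two partners, in electronic energy at ωB97M-V/def2-TZVP//B3LYP-D3(BJ)/def2-SVP in the gas phase. And is this transition state early or late? Early or late is judged here by the bond orders: on average the two forming bonds have come 30% of their way at the transition state (early under 40%, late over 60%), which makes it early; the place on the way, in per cent of the stretch, is a second measure. Along the path the bonds change in one stage.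

We return to the same pairs of atoms, N9 with C7 and N5 with C3. Once 50% of the stretch of the path in which the bonds change lies behind, the electronic energy at B3LYP-D3(BJ)/def2-SVP in the gas phase has come to 16.2 kcal/mol above the complex of the two partners; N9-C7 measures 2.19 Å (bond order 0.35), N5-C3 measures 2.02 Å (0.41). The point at 50% of that stretch is not the path's end: its energy stands 64.8 kcal/mol above the minimum at the product end of the path. The calculation gives a reaction energy of -48.6 kcal/mol between the minima at the two ends of the path, in electronic energy at B3LYP-D3(BJ)/def2-SVP in the gas phase.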